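Which bonds have to be made and broken in `C[Se@@:2](=[O:9])[CH2:7]/[CH:3]=[CH:6]/c1ccccc1F>>C[Se:2][O:9][C@@H:6](c1ccccc1F)[CH:3]=[CH2:7]`, and what does each reacting atom carry before and after the step?

The step drawn here, read from left to right, is a [2,3]-sigmatropic rearrangement of an allylic sulfoxide or selenoxide (the Mislow-Evans type).

C6-O9 is the new bond, and C7-Se2 is the bond that breaks. Three further bonds change their order in the same step: C3-C7 rises to a double bond, C6-C3 drops to a single bond, and Se2-O9 drops to a single bond.

The reactant is an allylic selenoxide. Its selenium atom, Se2, carries three groups as drawn: a methyl group, the oxygen O9 through a double bond, and the methylene carbon C7. The drawing specifies the configuration at Se2. C7 bears two hydrogens and is joined to C3. C3 bears one hydrogen and is tied to C6 by a double bond, drawn trans. C6 bears one hydrogen and an aromatic ring, and that ring has a fluorine atom in the ortho position to C6. The methyl group, the aromatic ring and its fluorine hold none of the bonds that change.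

The reacting atoms are Se2, O9, C6, C3 and C7, and at the saddle point they form a ring of five atoms.

The product is a selenenate ester, in which O9 links Se2 to C6. Selenium now bears the methyl group and O9. C6 is a stereocentre with a defined configuration, bearing hydrogen, the aromatic ring, O9 and C3, while C3 and C7 make up a terminal vinyl group.

Geometries from B3LYP-D3(BJ)/def2-SVP; on them electronic energies in the gas phase, barriers from the reactant at its lowest located minimum.

At M06-2X/def2-TZVP this step's barrier is 16.8 kcal/mol, at ωB97M-V/def2-TZVP 16.3 kcal/mol: a move by -0.5 kcal/mol.

Its class, 63 steps computed alike, has a median of +0.4 kcal/mol for that change, with eight of ten from -0.3 kcal/mol to +1.0 kcal/mol: this step lies under the lower end of that span.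

A small median move, +0.4 kcal/mol: what counts on a next step of this class computed alike is the allowance, 0.7 kcal/mol around the barrier at M06-2X/def2-TZVP with the median added: it held in eight of ten or more of these steps.

For this step the sum is 17.2 kcal/mol and the barrier at ωB97M-V/def2-TZVP 16.3 kcal/mol: 0.9 kcal/mol apart, outside the allowance; without the median added the miss is 0.5 kcal/mol; this step is itself among the 63 steps counted.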